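`[RhH2+:4]<-1<-2(<-[CH:6](CN(S(=O)(c3ccc(N)cc3)=O)c3sc4c(n3)ccc(F)c4)=[CH2:1]1)(<-[P:5](C)(C)c1ccccc1[P:3]2(C)C)<-[OH]C`

Next to Rh4 you find two hydrogens, two phosphorus atoms, an oxygen and the alkene carbons C1 and C6. Here is the step: `[RhH2+:4]<-1<-2(<-[CH:6](CN(S(=O)(c3ccc(N)cc3)=O)c3sc4c(n3)ccc(F)c4)=[CH2:1]1)(<-[P:5](C)(C)c1ccccc1[P:3]2(C)C)<-[OH]C>>[RhH+:4]<-1(<-[OH]C)(<-[P:3](C)(C)c2ccccc2[P:5]1(C)C)[C@@H:6](CN(c1sc2c(n1)ccc(c2)F)S(=O)(=O)c1ccc(cc1)N)[CH3:1]`

The neural network potential OrbMol v2 supplied structures and energies. Arrows in the drawing mark ligand atoms that lend electrons to the metal, and neighbouring carbons with arrows are held side-on as one unit. In the starting complex Rh4 carries bis(dimethylphosphino)benzene and methanol. The complex is a singly charged cation, treated without a counterion. H4 sits on Rh4 beside the alkene, C1 is the terminal carbon, and C6 holds the long arm. That arm runs through a methylene group to a nitrogen, which carries a sulfonyl group with an aminophenyl ring and a fluorinated benzothiazole. What happens here? The change drawn is an insertion of an alkene into one rhodium-hydrogen bond of a cationic dihydride. C1-H4 forms, and Rh4-H4 and Rh4-C1 pass into an agostic contact. It is not drawn, but at the end H4 and C1 are still held by Rh4, an agostic contact. This is one step of the cycle, from a complex treated as formed.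

The forecaster had a note on the starting form, the drawing and the kind of step, and no number. H4 looked activated to the forecaster, lying opposite a phosphorus donor that pulls strongly on the bond across from it, and with the alkene already in position little reorganisation seemed to lie ahead. H4 was heading for the unhindered terminal carbon C1 while the metal kept C6, and the arm on C6 pointed away from the methyl groups on phosphorus, which promised modest strain. The electron-withdrawing nitrogen substituent was thought to make the alkene a weaker donor and a little more receptive to hydride, while the remote aminoaryl and fluorinated rings were expected to make only weak contacts with the cation. The forecaster judged the metal-alkene bond weak and the new carbon-hydrogen bond strong, and it called the step clearly exothermic, with an early saddle point and a small barrier, though twisting the alkene and losing its donation still carried some cost. It also took H4 to stay firmly on the metal at the transition state, its bond to Rh4 stretched only modestly.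

Now turn to the calculation, and keep the forecast beside it. The alkene starts lined up with the bond from Rh4 to H4, so no turn is in the barrier. One arrangement of the ligands was computed. OrbMol v2 imitates ωB97M-V/def2-TZVPD, and a small network taught at that level on like steps corrected the electronic energies. Zero-point energy is missing from the electronic energies, while a hydrogen moves in this step. Gas-phase electronic energy is meant, measured from the first minimum. The computation finds a 5.2 kcal/mol barrier. The barrier is that of one initial conformer. The guess of 6.0 kcal/mol for the barrier ended up 0.8 kcal/mol too high. The end lies at 0.2 kcal/mol against the start, which counts as level. At this level of theory, the guess of a clearly exothermic step did not hold.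

What does the bond to the moving hydrogen do? Rh4-H4 stands at 1.63 Å at the top of the barrier, against 1.58 Å in the starting form and 1.85 Å in the final form. The guess for Rh4-H4 in the transition state, 1.68 Å, proved 0.05 Å too long. Now follow the alkene carbons. At the top of the barrier Rh4-C1 reads 2.24 Å; it is 2.26 Å in the starting form and 2.32 Å in the final form. Rh4-C6 is 2.14 Å at the top of the barrier and 2.06 Å in the final form. C6-C1 passes from 1.37 Å through 1.42 Å at the top of the barrier to 1.50 Å. Look next at the phosphorus atoms. In the starting form Rh4-P5 is 2.36 Å, at the top of the barrier 2.31 Å, in the final form 2.22 Å. Rh4-P3 moves from 2.25 Å in the starting form to 2.30 Å at the top of the barrier and to 2.34 Å in the final form. The angle C6-Rh4-H4 reads about 85° at the top of the barrier, against about 105° in the starting form and 70° in the final form. And how far has the new bond come? C1-H4 is 1.19 Å in the final form. The saddle-point length of C1-H4 is left out, as the method fixes it less well.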